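Look at what sits around the reacting atoms in `C[C:8](=[CH2:1])[C:9](c1ccc(F)cc1)=[N+:7]=[N-:2]>>C[C:8]1=[C:9](c2ccc(F)cc2)[N:7]=[N:2][CH2:1]1`. The diazo carbon C9 carries a fluorophenyl ring. Next to it stands C8, which carries a methyl group and is double-bonded to the methylene end C1. At the outer end of the diazo group stands N2, joined to C9 through N7. C1-N2 forms, C8-C9 rises to a double bond, and C1-C8 and C9-N7 drop to single bonds. The product holds a five-membered ring of three carbons and two nitrogens. The step drawn here, read from left to right, is a 1,5-electrocyclisation of a vinyldiazo compound to a 3H-pyrazole.

The forecaster reasoned that the fluorophenyl ring on C9 would spread the negative charge of the diazo group into the arene. It reasoned that this would steady the open reactant and leave N2 a weaker nucleophile. That should raise the barrier over that of a bare vinyl diazo compound. Reaching the closing shape and bending the diazo unit should cost further energy. The forecaster also expected the step to release energy, with a new carbon-nitrogen bond gained and the diazo unit spent. Lost conjugation across the open chain and a reduced nitrogen-nitrogen bond order should trim that gain.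

How high is the climb? Barriers are counted from the reactant at its lowest located minimum; unless something else is named they are given in electronic energy, in the gas phase, at ωB97M-V/def2-TZVP//B3LYP-D3(BJ)/def2-SVP. For closing the ring, the calculation gives a 24.7 kcal/mol barrier in electronic energy above the reactant at its lowest located minimum at ωB97M-V/def2-TZVP//B3LYP-D3(BJ)/def2-SVP in the gas phase. The blind forecast of 24.0 kcal/mol for the barrier in electronic energy above the reactant at its lowest located minimum at ωB97M-V/def2-TZVP//B3LYP-D3(BJ)/def2-SVP in the gas phase was 0.7 kcal/mol too low, which counts as a hit.

The first correction brings a 23.9 kcal/mol barrier in electronic energy with zero-point energy above the reactant at its lowest located minimum at ωB97M-V/def2-TZVP//B3LYP-D3(BJ)/def2-SVP in the gas phase. The enthalpy of activation is the heat content of the saddle point over that of the reactant, with vibrational and thermal energy counted in. On that footing the calculation has a 23.3 kcal/mol barrier in enthalpy above the reactant at its lowest located minimum at ωB97M-V/def2-TZVP//B3LYP-D3(BJ)/def2-SVP in the gas phase. The next entry is a 24.9 kcal/mol barrier in free energy (harmonic, 1 atm) above the reactant at its lowest located minimum at ωB97M-V/def2-TZVP//B3LYP-D3(BJ)/def2-SVP in the gas phase. A different treatment of the low modes yields a 24.6 kcal/mol barrier in free energy (low modes after Grimme, 1 atm) above the reactant at its lowest located minimum at ωB97M-V/def2-TZVP//B3LYP-D3(BJ)/def2-SVP in the gas phase. Changing the standard state then yields a 24.6 kcal/mol barrier in free energy (low modes after Grimme, 1 M) above the reactant at its lowest located minimum at ωB97M-V/def2-TZVP//B3LYP-D3(BJ)/def2-SVP in the gas phase.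

Where does the count start? A second zero sits at the end of the path itself, and from it the calculation reports a 23.5 kcal/mol barrier in electronic energy above the minimum at the reactant end of the path at ωB97M-V/def2-TZVP//B3LYP-D3(BJ)/def2-SVP in the gas phase.

Where does the step lead? The step carries a reaction energy in electronic energy between the minima at the two ends of the path at ωB97M-V/def2-TZVP//B3LYP-D3(BJ)/def2-SVP in the gas phase that comes to -17.9 kcal/mol. It also shows a reaction energy in electronic energy between the minima at the two ends of the path at B3LYP-D3(BJ)/def2-SVP in the gas phase that comes to -12.5 kcal/mol. Finally it has a reaction energy in electronic energy between the separate, relaxed molecules of the two sides at ωB97M-V/def2-TZVP//B3LYP-D3(BJ)/def2-SVP in the gas phase that comes to -16.8 kcal/mol. The blind forecast of -20.0 kcal/mol for the reaction energy in electronic energy between the separate, relaxed molecules of the two sides at ωB97M-V/def2-TZVP//B3LYP-D3(BJ)/def2-SVP in the gas phase was 3.2 kcal/mol too low.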